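Notes to self on a matched pair, starting from the drawings. The methyl member starts as `C[C:5](=O)[C:7](C)(N)[C:8](N)=[O:3]` and the amino member as `C[C:7](N)([C:8](N)=[O:3])[C:5](N)=O`. In both, C7 is a quaternary carbon that carries a methyl group, an amino group, the carboxamide carbon C8 and the acyl carbon C5. O3 is the carbonyl oxygen on C8. The labelled reaction of the methyl member is `C[C:5](=O)[C:7](C)(N)[C:8](N)=[O:3]>>C[C:5](=O)[O:3]/[C:8](N)=[C:7](\C)N`, and that of the amino member is `C[C:7](N)([C:8](N)=[O:3])[C:5](N)=O>>C/[C:7](N)=[C:8](/N)[O:3][C:5](N)=O`. Reading the bonds off these drawings: C5-O3 forms and C7-C5 breaks. C7-C8 rises to a double bond, and C8-O3 drops to a single bond. At the transition state the reacting atoms form a ring of four atoms.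

The one change sits directly on C5, an atom that takes part in both the forming and the breaking bond. With a methyl group there, C5 is an acetyl carbon. With an amino group there, C5 is a carbamoyl carbon.

What would one say from the structures alone? The forecaster pictured C5 bridged between C7 and O3, and it thought that C5 would be roughly tetrahedral there. The forecaster reasoned that the deciding point would be how willing C5 is to accept O3. It thought the nitrogen lone pair on the carbamoyl carbon would feed into the carbonyl group, and that this stabilisation would have to be given up on pyramidalising. The forecaster assumed that the loss of the C7-C5 bond would be alike in both members, since the skeleton around C7 was thought to be unchanged. The methyl member was therefore expected to have the lower barrier, with a gap that the forecaster guessed in advance.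

Convention for what comes next: energies are given in electronic energy at ωB97M-V/def2-TZVP//B3LYP-D3(BJ)/def2-SVP in the gas phase, unless something else is named, and a barrier is counted from the minimum at the reactant end of the path. On which member lies below, the blind forecast that the methyl member would have the lower barrier holds: the barrier in electronic energy above the minimum at the reactant end of the path at ωB97M-V/def2-TZVP//B3LYP-D3(BJ)/def2-SVP in the gas phase for the methyl member, 58.6 kcal/mol, is lower than that for the amino member, 72.2 kcal/mol. Put as a difference, the barrier in electronic energy above the minimum at the reactant end of the path at ωB97M-V/def2-TZVP//B3LYP-D3(BJ)/def2-SVP in the gas phase of the amino member lies 13.6 kcal/mol above that of the methyl member. The blind forecast of 4.0 kcal/mol for the gap by which the methyl member would lie below the other, both barriers taken in electronic energy above the minimum at the reactant end of the path at ωB97M-V/def2-TZVP//B3LYP-D3(BJ)/def2-SVP in the gas phase, came out 9.6 kcal/mol too small.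

Now the two transition states side by side. For bookkeeping, the bond orders are of Wiberg's kind, in the IAO basis and the charges are IAO charges, at B3LYP-D3(BJ)/def2-SVP. The varied group is on C5, and that atom's charge is my starting question: in the calculation, the charge on C5 at the transition state of the methyl member, 0.45 e, is more negative than that at the transition state of the amino member, 0.51 e. For the remaining descriptors, the two members are about the same in the mean share of their change in bond order that the two forming and breaking bonds have made, the charge on C7, the charge on O3 and the synchronicity, all at the transition state.

Where does each step end? Computed end to end, the reaction energy in electronic energy between the minima at the two ends of the path at ωB97M-V/def2-TZVP//B3LYP-D3(BJ)/def2-SVP in the gas phase for the amino member, 27.6 kcal/mol, is higher than that for the methyl member, 19.7 kcal/mol.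

A final check at the level of the geometries themselves. The methyl member has a barrier for the methyl member of 57.3 kcal/mol in electronic energy above the minimum at the reactant end of the path at B3LYP-D3(BJ)/def2-SVP in the gas phase. The amino member has a barrier for the amino member of 71.9 kcal/mol in electronic energy above the minimum at the reactant end of the path at B3LYP-D3(BJ)/def2-SVP in the gas phase.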